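What the forecaster could see: the two structures, the list of bonds that change, the level, the medium and the question asked. What it could not see: any barrier, any length, any bond order from the calculation. So I start where it started, with the drawing.

The step as drawn: `C/[C:2](=[N:3]/[CH:7]=[CH2:1])[NH:5][OH:8]>>[H]/[N:5]=[C:2](C)\[N:3]=[CH:7]/[CH2:1][OH:8]`.

Reading along the reactant, O8 sits on N5 and N5 sits on C2, which also bears the methyl group. C2 is double-bonded to N3, N3 is joined to C7, and C7 is double-bonded to C1. The six atoms O8, N5, C2, N3, C7 and C1 make one open chain with O8 and C1 at its ends. On the product side C1-O8 forms and O8-N5 breaks. C1-C7 drops to a single bond and C7-N3 rises to a double bond. C2-N3 drops to a single bond and C2-N5 rises to a double bond.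

The forecaster pictured all of this as one cyclic shift, with the reacting atoms in a ring of six. The forecaster reasoned that a weak nitrogen-oxygen single bond would be traded for a strong carbon-oxygen single bond, so the step should run strongly downhill. From that it concluded that the transition state should be early and should resemble the reactant. The forecaster expected a barrier well below that of an all-carbon shift of this kind, because the breaking bond would be weak and the step would release energy. An early transition state should leave the forming carbon-oxygen bond still long and the breaking nitrogen-oxygen bond only moderately stretched.

Now the calculation. The path has a single stage. The saddle point carries a single imaginary frequency of 760i cm-1.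

Geometry comes next, with the breaking bond. The reactant has O8-N5 measuring 1.40 Å at the reactant end of the path. The optimised saddle structure then has O8-N5 measuring 1.89 Å at the transition state; the forecast of 1.85 Å for O8-N5 is 0.04 Å shorter than the calculated value and counts as a hit.

On the forming side, the same structure has C1-O8 measuring 2.09 Å; the forecast of 2.15 Å for C1-O8 is 0.06 Å longer than the calculated value and counts as a hit. The bond ends up as C1-O8 measuring 1.40 Å at the product end of the path.

Now the electrons. Bond orders are Wiberg bond orders in the IAO basis and charges are IAO charges, at B3LYP-D3(BJ)/def2-SVP. On O8 the calculation has a charge of -0.44 e on O8 at the reactant end of the path and then a charge of -0.54 e on O8 at the transition state. N5 carries a charge of -0.20 e on N5 at the reactant end of the path and then a charge of -0.30 e on N5 at the transition state. C1 carries a charge of -0.37 e on C1 at the reactant end of the path and then a charge of -0.19 e on C1 at the transition state.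

The two bonds at the ends of the chain stand at a C1-O8 bond order of 0.40 and an O8-N5 bond order of 0.48. Inside the chain the vinyl end has a C1-C7 bond order of 1.43 and a C7-N3 bond order of 1.43. The amidine end has a C2-N3 bond order of 1.41 and a C2-N5 bond order of 1.38.

How far has each bond come? The saddle point has a synchronicity of 0.86 at the transition state. C1-O8 has covered 39% of the way to its product bond order at the transition state, and O8-N5 has covered 52% of the way to its product bond order. On average the two forming and breaking bonds stand at 46% of their change in bond order. Turning to where the saddle point lies on the path, the blind forecast that the transition state would be early does not hold: the saddle point is central.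

Energies last. What follows is electronic energy at ωB97M-V/def2-TZVP on geometries from B3LYP-D3(BJ)/def2-SVP in the gas phase wherever nothing else is named, with each barrier counted from the minimum at the reactant end of the path. For the whole step the calculation gives a -33.3 kcal/mol reaction energy in electronic energy between the minima at the two ends of the path at ωB97M-V/def2-TZVP//B3LYP-D3(BJ)/def2-SVP in the gas phase.

And how high is the climb? With the saddle point and the minima on both sides kept as optimised at B3LYP-D3(BJ)/def2-SVP, the barrier in electronic energy above the minimum at the reactant end of the path in the gas phase comes to 54.9 kcal/mol at B3LYP-D3(BJ)/def2-SVP, 65.8 kcal/mol at M06-2X/def2-TZVP and 61.7 kcal/mol at ωB97M-V/def2-TZVP. The blind forecast of 27.0 kcal/mol for the barrier in electronic energy above the minimum at the reactant end of the path at ωB97M-V/def2-TZVP//B3LYP-D3(BJ)/def2-SVP in the gas phase lies 34.7 kcal/mol under the calculated value.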